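`C[Se@:8](=[O:3])[CH:7]1CCC(C#N)(C#N)C[CH2:5]1`

Today one bond has to be made and two have to be broken, so let us name them by their atoms: H5-O3 forms, H5-C5 breaks and C7-Se8 breaks. Here is the reaction as drawn, with the reacting atoms labelled: `C[Se@:8](=[O:3])[CH:7]1CCC(C#N)(C#N)C[CH2:5]1>>C[Se:8][OH:3].N#CC1(C#N)CC[CH:7]=[CH:5]C1`. The step drawn here, read from left to right, is a selenoxide syn elimination.

Read the left-hand side with me. You have a six-membered carbon ring, and one ring carbon bears two cyano groups. C7 is a ring carbon that carries the selenium atom Se8, and Se8 also bears a methyl group and the oxygen O3, drawn with a double bond. Bonded to C7 in the ring is C5, and C5 bears the hydrogen H5. Now the right-hand side. You find two molecules. One is the small selenium compound, where Se8 keeps its methyl group and O3 now carries the former H5. The other is the ring, with its two cyano groups in place and C5 and C7 joined by a double bond. So in the drawing C5-C7 rises to a double bond and Se8-O3 drops to a single bond. Notice what H5 does: it leaves a carbon and lands on an oxygen of the same molecule.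

Time to walk the path. Unless something else is named, barriers are counted from the minimum at the reactant end of the path and given in electronic energy, in the gas phase, at B3LYP-D3(BJ)/def2-SVP. For the bonds, bond orders are Wiberg bond orders in the IAO basis.

Take H5 with its two partners, C5 and O3, and take C7-Se8 beside them. 3% of the way along the stretch of the path in which the bonds change, the electronic energy at B3LYP-D3(BJ)/def2-SVP in the gas phase lies 2.9 kcal/mol above the minimum at the reactant end of the path; H5-O3 measures 2.01 Å (bond order 0.05), H5-C5 measures 1.11 Å (0.88), C7-Se8 measures 2.13 Å (0.77).

Where does the transition state lie? The transition state lies at 47% of the stretch of the path in which the bonds change. At that place the reacting atoms form a ring of five atoms: H5, O3, Se8, C7 and C5. And how high is it? The climb comes out as a 16.8 kcal/mol barrier in electronic energy above the minimum at the reactant end of the path at B3LYP-D3(BJ)/def2-SVP in the gas phase. Beside that number stands a 24.5 kcal/mol barrier in electronic energy above the minimum at the reactant end of the path at ωB97M-V/def2-TZVP//B3LYP-D3(BJ)/def2-SVP in the gas phase.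

How far have the bonds come at the transition state? Judged by how far the bond changes have come at the transition state, 48% on average (under 40% early, over 60% late), the transition state is central; the per cent of the stretch says where it lies on the way, which is another measure. Do H5-C5 and H5-O3 change together, or one after the other? Along the path H5-C5 and H5-O3 change together, and H5-C5 and H5-O3 are about equally far along at the transition state. And C7-Se8, where does its change reach the middle? C7-Se8 reaches half of its change at 48% of the stretch of the path in which the bonds change. The path has a single stage.

Now come back to H5, passing from C5 to O3, and to C7-Se8 once more. 50% of the way along the stretch of the path in which the bonds change, the electronic energy at B3LYP-D3(BJ)/def2-SVP in the gas phase lies 15.2 kcal/mol above the minimum at the reactant end of the path; H5-O3 measures 1.13 Å (bond order 0.57), H5-C5 measures 1.48 Å (0.31), C7-Se8 measures 2.48 Å (0.37). From the point at 50% of that stretch the energy has 27.9 kcal/mol yet to fall to the minimum at the product end of the path. The step comes with a reaction energy of -12.7 kcal/mol in electronic energy between the minima at the two ends of the path at B3LYP-D3(BJ)/def2-SVP in the gas phase.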